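Let us begin with what sits where in the drawing, `CCOC(=O)C[CH2:7][N+:6]#[C-:8]`. C7 is a methylene carbon bonded to N6 of the isocyano group. Its other neighbour is a second methylene, and that one carries the ester group. N6 bears the formal plus charge and C8 the formal minus charge. In the product, `CCOC(=O)C[CH2:7][C:8]#[N:6]`, the same chain is attached to C8, and N6 is the end atom of a cyano group. Two bonds change: C7-N6 breaks and C7-C8 forms.

As drawn, from left to right, this step is a rearrangement of an isocyanide to a nitrile.

What should this cost? The forecaster pictured C7 sliding across the triple bond from N6 to C8. It reasoned that a primary carbon is poorly suited to carry the partial positive charge of that shift. The forecaster judged that the ester group should exert a mild inductive withdrawal and add a slight penalty. It thought the ester too remote to assist the shift directly. For the energy of the whole step, the forecaster expected a clear release. It reasoned that the nitrile is the preferred form; the ester should have almost no influence on that difference.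

Before any energy goes on the board, we fix one convention: barriers are counted from the reactant at its lowest located minimum; unless something else is named they are given in electronic energy, in the gas phase, at ωB97M-V/def2-TZVP//B3LYP-D3(BJ)/def2-SVP. For the saddle point the calculation finds a barrier in electronic energy above the reactant at its lowest located minimum at ωB97M-V/def2-TZVP//B3LYP-D3(BJ)/def2-SVP in the gas phase that comes to 37.9 kcal/mol. The blind forecast of 39.0 kcal/mol for the barrier in electronic energy above the reactant at its lowest located minimum at ωB97M-V/def2-TZVP//B3LYP-D3(BJ)/def2-SVP in the gas phase came out 1.1 kcal/mol too high, which counts as a hit.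

Now let us walk through the kinds of energy. Next comes a barrier in electronic energy with zero-point energy above the reactant at its lowest located minimum at ωB97M-V/def2-TZVP//B3LYP-D3(BJ)/def2-SVP in the gas phase that comes to 35.9 kcal/mol. Enthalpy is our following rung, with a barrier in enthalpy above the reactant at its lowest located minimum at ωB97M-V/def2-TZVP//B3LYP-D3(BJ)/def2-SVP in the gas phase that comes to 35.9 kcal/mol. Then we reach a barrier in free energy (harmonic, 1 atm) above the reactant at its lowest located minimum at ωB97M-V/def2-TZVP//B3LYP-D3(BJ)/def2-SVP in the gas phase that comes to 35.9 kcal/mol. Written as a shift on the geometry level, going from electronic energy to free energy (harmonic, 1 atm) at B3LYP-D3(BJ)/def2-SVP in the gas phase lowers the barrier, counted from the reactant at its lowest located minimum, by 2.0 kcal/mol.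

The treatment of low modes after Grimme places each vibration's entropy between that of a harmonic oscillator and that of a free rotor, the softer vibrations closer to the rotor, and it keeps zero-point energy and enthalpy harmonic. With that treatment we arrive at a barrier in free energy (low modes after Grimme, 1 atm) above the reactant at its lowest located minimum at ωB97M-V/def2-TZVP//B3LYP-D3(BJ)/def2-SVP in the gas phase that comes to 35.8 kcal/mol. The standard state is the remaining choice, and the harmonic route gives a barrier in free energy (harmonic, 1 M) above the reactant at its lowest located minimum at ωB97M-V/def2-TZVP//B3LYP-D3(BJ)/def2-SVP in the gas phase that comes to 35.9 kcal/mol. The low-mode route gives a barrier in free energy (low modes after Grimme, 1 M) above the reactant at its lowest located minimum at ωB97M-V/def2-TZVP//B3LYP-D3(BJ)/def2-SVP in the gas phase that comes to 35.8 kcal/mol.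

From where do we count? The end of the path itself offers a starting point of its own, and from there we have a barrier in electronic energy above the minimum at the reactant end of the path at ωB97M-V/def2-TZVP//B3LYP-D3(BJ)/def2-SVP in the gas phase that comes to 38.0 kcal/mol.

That leaves the step as a whole, and here the board gets a reaction energy in electronic energy between the separate, relaxed molecules of the two sides at ωB97M-V/def2-TZVP//B3LYP-D3(BJ)/def2-SVP in the gas phase that comes to -20.9 kcal/mol. The blind forecast of -23.0 kcal/mol for the reaction energy in electronic energy between the separate, relaxed molecules of the two sides at ωB97M-V/def2-TZVP//B3LYP-D3(BJ)/def2-SVP in the gas phase came out 2.1 kcal/mol too low.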